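The groups on the reacting atoms can be read from the drawing: `[CH:7]#[N+:2][CH2-:9].FC(F)(F)[C:3]#[N:6]>>FC(F)(F)[C:3]1=[N:6][CH2:9][N:2]=[CH:7]1`. The step drawn here, read from left to right, is a 1,3-dipolar cycloaddition of a nitrile ylide to a nitrile. In the nitrile ylide, C7 carries one hydrogen and a triple bond to N2, which bears the formal positive charge. C9, the methylene end, bears the formal negative charge and is singly bonded to N2. In the nitrile, C3 carries the trifluoromethyl group and a triple bond to N6, and N6 has no other substituent. The product side shows one neutral molecule built on a five-membered ring of three carbons and two nitrogens. Two new bonds appear in it: C7-C3 forms between the ylide's hydrogen-bearing carbon and the nitrile carbon, and C9-N6 forms between the methylene end and the nitrile nitrogen. No bond between two atoms is gone on the product side: C3-N6 and the ylide's carbon-nitrogen triple bond are both drawn double there. A reaction energy is the difference between the separate, relaxed molecules of the two sides; both levels are run on one set of geometries, from B3LYP-D3(BJ)/def2-SVP; the comparison is of electronic energies in the gas phase. The reaction energy of this step is -70.2 kcal/mol at B3LYP-D3(BJ)/def2-SVP, -65.6 kcal/mol at B3LYP-D3(BJ)/def2-TZVP, a shift of +4.6 kcal/mol. In this class, with 39 steps counted, the same change of level shifts the reaction energy by +6.0 kcal/mol in the median, by +5.2 kcal/mol to +6.6 kcal/mol in eight of ten; among those counted, this step lies under that span. For a further step of this class, its reaction energy at B3LYP-D3(BJ)/def2-SVP plus 6.0 kcal/mol stands for the one at B3LYP-D3(BJ)/def2-TZVP, usually to within 0.8 kcal/mol, that span's farthest reach from its median; what the margin covers is the shift's spread among the counted steps, not the error of either level. Applied to this step, the rule turns -70.2 kcal/mol into -64.2 kcal/mol (plus 6.0 kcal/mol); at B3LYP-D3(BJ)/def2-TZVP the calculation gives -65.6 kcal/mol; the difference, 1.4 kcal/mol, is outside the margin.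

How often such an estimate holds was counted on some computed cases of the class; for further cases it may hold less often.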